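In `CS[C:11]1=[C:1](C)[C@@H:10]2[O:7][C:9](=O)[C@@:2]1(F)[CH:8]=[CH:6]2>>O=[C:9]=[O:7].CS[c:11]1[c:2](F)[cH:8][cH:6][cH:10][c:1]1C`, the reacting atoms of the bicyclic reactant are two bridgeheads and one bridge between them: fluorine sits on bridgehead C2, hydrogen sits on bridgehead C10, and the bridge runs from C2 through the carbonyl carbon C9 and the ring oxygen O7 to C10. The step drawn here, read from left to right, is a retro-Diels-Alder loss of carbon dioxide from the bicyclic adduct of a 2-pyrone and an alkyne. Next to C2 stands C11, which bears the methylthio group; next to C10 stands C1, which bears the methyl group. The two other bridges are C11 and C1, joined by a double bond, and C8 and C6, also joined by a double bond, with C8 attached to C2 and C6 attached to C10. Two bonds break: C2-C9 and C10-O7. C9 and O7 leave as the carbon dioxide `O=[C:9]=[O:7]`, where O7-C9 gains double-bond character. The six carbons C2, C8, C6, C10, C1 and C11 make up the benzene ring of `CS[c:11]1[c:1](C)[cH:10][cH:6][cH:8][c:2]1F`. The former bridgeheads C2 and C10 each end with three neighbours.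

Barriers are heights above the reactant at its lowest located minimum; every structure stays as optimised in the gas phase; a solvent model changes the energy alone; every barrier here is an electronic energy at B3LYP-D3(BJ)/def2-SVP. This step's barrier stands at 14.0 kcal/mol in the gas phase and at 12.4 kcal/mol in a conductor-like polarizable continuum model of acetonitrile, and the shift is -1.6 kcal/mol. Taking the 367 counted steps of the class together, the shifts centre on a median of -1.0 kcal/mol, with eight of ten inside -1.8 kcal/mol to -0.2 kcal/mol; this step is one of the counted; it lies within that span. Turning to a further step of this class, the estimate of the barrier in the conductor-like model of acetonitrile is the value in the gas phase less 1.0 kcal/mol, in most cases within 0.8 kcal/mol, the farthest that the span runs from its median; such a margin leaves the continuum model's own error aside; the margin of this class is larger than half of its median shift (0.8 kcal/mol against 1.0 kcal/mol): in eight of ten counted steps the barrier shifts the same way, by -1.8 kcal/mol at one end and -0.2 kcal/mol at the other. Carried out on this step, the rule gives 14.0 kcal/mol less 1.0 kcal/mol, that is 13.0 kcal/mol, and the calculation in the conductor-like model of acetonitrile has 12.4 kcal/mol, so that 0.6 kcal/mol lies between the two, inside the margin; the barrier in the gas phase, left as it is, lies 1.6 kcal/mol from the value computed in the conductor-like model of acetonitrile.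

How often such an estimate holds was counted on some computed cases of the class; for further cases it may hold less often.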